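`N#CC[N:8]=[N+:3]=[N-:4].CCOC(=O)[C:5]#[CH:2]`

The ring of atoms in which the bonds change holds five reacting atoms at the saddle point, N8, N3, N4, C5 and C2, and they belong to the two molecules of the reaction `N#CC[N:8]=[N+:3]=[N-:4].CCOC(=O)[C:5]#[CH:2]>>CCOC(=O)[c:5]1[n:4][n:3][n:8](CC#N)[cH:2]1`. The step drawn here, read from left to right, is a 1,3-dipolar cycloaddition of an azide to an alkyne.

The molecule `N#CC[N:8]=[N+:3]=[N-:4]` is a small organic azide. Its three nitrogen atoms form an unbranched chain, N8, N3 and N4, drawn with the double bonds N8-N3 and N3-N4, a formal positive charge on N3 and a formal negative charge on the terminal atom N4. N8 bears a methylene group, and that methylene group carries a cyano group. The molecule `[CH:2]#[C:5]C(=O)OCC` is ethyl propiolate, an ester with a terminal alkyne. Its triple bond C2-C5 joins two carbon atoms: C2 bears a hydrogen atom, and C5 bears the ester group through the carbonyl carbon. Neither the cyano group nor the ester group holds a bond that changes in this step.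

Two bonds form between the molecules. N8-C2 forms between the substituted end of the azide chain and the hydrogen-bearing alkyne carbon, and N4-C5 forms between the negatively charged end of the chain and the ester-bearing carbon. N8-N3 drops to a single bond. C2-C5, a triple bond in the alkyne, is a ring bond in the product, and N3-N4 is a ring bond there as well. The product `CCOC(=O)[c:5]1[cH:2][n:8](CC#N)[n:3][n:4]1` is a triazole, with a new ring made of the three nitrogen atoms and the two alkyne carbons. The cyanomethyl group now stands on the ring atom N8, the hydrogen atom on C2 and the ester group on C5, and the formal charges of the azide are gone.

B3LYP-D3(BJ)/def2-SVP for energies, geometries and harmonic frequencies alike, ideal gases at 298.15 K and 1 atm each; in this class two molecules meet at the saddle point, and barriers count from the separated molecules. Added here are the changes in zero-point energy and thermal enthalpy and the entropy term, which is minus the temperature times the change in entropy. A correction of +12.3 kcal/mol leads from 11.4 kcal/mol in electronic energy to 23.7 kcal/mol in free energy. By itself the entropy term is +11.9 kcal/mol: two molecules that moved freely are one unit at the saddle point, and that motion is now vibration. Over 132 counted reactions of the class: a median of +12.4 kcal/mol, +11.5 kcal/mol to +14.1 kcal/mol for four in five; here it lies inside that range. A margin of 1.7 kcal/mol around the electronic barrier plus 12.4 kcal/mol took in at least four in five of these reactions: keep it for a further reaction. 11.4 kcal/mol plus 12.4 kcal/mol makes 23.8 kcal/mol; computed: 23.7 kcal/mol; the gap, 0.1 kcal/mol, lies inside the margin.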